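`C=C[N:2]=[N+:9]=[N-:6].FC(F)[C:8]#[CH:1]`

Which bonds have to be made and broken between N2, N6, C1 and C8 in `C=C[N:2]=[N+:9]=[N-:6].FC(F)[C:8]#[CH:1]>>C=C[n:2]1[n:9][n:6][c:8](C(F)F)[cH:1]1`?

The step drawn here, read from left to right, is a 1,3-dipolar cycloaddition of an azide to an alkyne.

What stands on the left? The azide `C=C[N:2]=[N+:9]=[N-:6]` is a chain of three nitrogens, N2, N9 and N6, joined in that order. N9 carries a formal positive charge and N6 a formal negative charge. N2 bears a vinyl group, and N6, the far end of the chain, bears nothing. The alkyne `[CH:1]#[C:8]C(F)F` has a triple bond between two carbons. C1 bears a hydrogen, and C8 bears a difluoromethyl group, a carbon with two fluorines and one hydrogen.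

Which bonds are new, and which are gone? Two bonds form, N2-C1 and N6-C8, and no bond breaks as drawn. Each end of the azide chain takes one carbon of the alkyne.

What stands on the right? There is one molecule, the triazole `C=C[n:2]1[cH:1][c:8](C(F)F)[n:6][n:9]1`, with a five-membered ring of three nitrogens and two carbons. It has no formal charge. C1, the ring carbon with a hydrogen, lies between N2 and C8, which places the vinyl group and the difluoromethyl group on ring atoms that are not neighbours.

Electronic energies in the gas phase are used throughout; the two levels differ in how the energy is computed, not in the structures: the geometries are those of B3LYP-D3(BJ)/def2-SVP; a reaction energy is the difference between the separate, relaxed molecules of the two sides. This step's reaction energy reads -71.7 kcal/mol at B3LYP/def2-SVP and -76.4 kcal/mol at B3LYP-D3(BJ)/def2-SVP: a shift of -4.7 kcal/mol. Within the class, over 427 counted steps, the same change of level shifts the reaction energy by -6.7 kcal/mol in the median, by -8.2 kcal/mol to -5.3 kcal/mol in eight of ten; among those counted, this step lies over that span. On a further step of the class, the estimate of the reaction energy at B3LYP-D3(BJ)/def2-SVP is the value at B3LYP/def2-SVP less 6.7 kcal/mol, give or take 1.5 kcal/mol (how far that span reaches from its median); the margin tells how well the one level can stand in for the other in this class, not how accurate either is. For this step the rule yields -71.7 kcal/mol less 6.7 kcal/mol, that is -78.4 kcal/mol; the calculation at B3LYP-D3(BJ)/def2-SVP has -76.4 kcal/mol; the two values lie 2.0 kcal/mol apart, outside the margin.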